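This case begins with one pair of molecules and two ways of joining them. The pair is `C1CC([C:5]#[N+:2][S-:1])C1` and `CC(C)(C)[C:4]#[CH:7]`. In the first structure, as drawn, a chain of three atoms runs from S1 through N2 to C5, with a formal negative charge on S1, a formal positive charge on N2, a triple bond between N2 and C5, and a cyclobutyl group on C5. In the second structure, C4 and C7 are joined by a triple bond; C4 carries the tert-butyl group and C7 carries a hydrogen. The two ends of the chain, S1 and C5, must each find a carbon of that triple bond, and there are two ways to assign them.

On the substituted carbon at sulfur path, C5-C7 and S1-C4 form, as written in `C1CC([C:5]#[N+:2][S-:1])C1.CC(C)(C)[C:4]#[CH:7]>>CC(C)(C)[c:4]1[s:1][n:2][c:5](C2CCC2)[cH:7]1`, and the product is `CC(C)(C)[c:4]1[cH:7][c:5](C2CCC2)[n:2][s:1]1`. On the substituted carbon at carbon path, C5-C4 and S1-C7 form, as written in `C1CC([C:5]#[N+:2][S-:1])C1.CC(C)(C)[C:4]#[CH:7]>>CC(C)(C)[c:4]1[c:5](C2CCC2)[n:2][s:1][cH:7]1`, and the product is `CC(C)(C)[c:4]1[cH:7][s:1][n:2][c:5]1C1CCC1`. Each name records the partner of C4, the carbon with the tert-butyl group: sulfur in the one case, the carbon C5 in the other. Each product carries a five-membered ring. On both paths, C5-N2 and C4-C7 end up inside that ring; the difference lies entirely in which new bonds close it.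

Three questions are open. How far have the new bonds come at each transition state? How high is each barrier? And in what respects do the two transition states differ?

The answers use two conventions for the structures: charges are IAO charges and bond orders are Wiberg bond orders in the IAO basis, at B3LYP-D3(BJ)/def2-SVP. Take the pair C5-C4 and S1-C7 to begin with: on average the two forming bonds stand at 20% of their change in bond order at the transition state of the substituted carbon at carbon path. Within that pair, at the transition state of the substituted carbon at carbon path, S1-C7 and C5-C4 are about equally far along. For the pair C5-C7 and S1-C4, on average the two forming bonds stand at 18% of their change in bond order at the transition state of the substituted carbon at sulfur path. Set beside each other, the mean share of their change in bond order that the two forming bonds have made at the transition state of the substituted carbon at carbon path, 20%, and that at the transition state of the substituted carbon at sulfur path, 18%, are about the same. As for the position of the saddle points along their paths, the transition state is early in both paths. What of the synchronicity? Here the synchronicity at the transition state of the substituted carbon at carbon path, 0.94, is larger than that at the transition state of the substituted carbon at sulfur path, 0.86.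

The energies come next, and one convention covers them: the level is ωB97M-V/def2-TZVP//B3LYP-D3(BJ)/def2-SVP in the gas phase and the energies are given in electronic energy, unless something else is named; a barrier is counted from the separated molecules. Both paths start from the same two molecules. In the calculation, going from the substituted carbon at carbon path to the substituted carbon at sulfur path lowers the barrier in electronic energy above the separated molecules at ωB97M-V/def2-TZVP//B3LYP-D3(BJ)/def2-SVP in the gas phase by 4.5 kcal/mol, from 15.5 kcal/mol to 11.0 kcal/mol. The substituted carbon at sulfur path is favoured over the substituted carbon at carbon path, of the paths computed. A second pair of numbers, from the method of the geometries, stands beside these: the barrier in electronic energy above the separated molecules at B3LYP-D3(BJ)/def2-SVP in the gas phase on the substituted carbon at sulfur path, 5.6 kcal/mol, is lower than that on the substituted carbon at carbon path, 11.0 kcal/mol.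

What of the two products? For these, the reaction energy in electronic energy between the separate, relaxed molecules of the two sides at ωB97M-V/def2-TZVP//B3LYP-D3(BJ)/def2-SVP in the gas phase on the substituted carbon at sulfur path, -84.7 kcal/mol, is lower than that on the substituted carbon at carbon path, -82.1 kcal/mol.

The remaining comparison concerns the charges on the four atoms that make the new bonds, taken at the two transition states. The carbons of the former triple bond show C4 with a charge of -0.09 e at the transition state of the substituted carbon at carbon path and C7 with a charge of -0.22 e. The same two carbons show C4 with a charge of 0.00 e at the transition state of the substituted carbon at sulfur path and C7 with a charge of -0.28 e. At the sulfur end of the chain, the charge on S1 at the transition state of the substituted carbon at carbon path, 0.04 e, is more positive than that at the transition state of the substituted carbon at sulfur path, -0.05 e. That leaves the carbon end of the chain. C5 bonds to a carbon on each path, to C7 in one case and to C4 in the other. At this atom, the charge on C5 at the transition state of the substituted carbon at sulfur path, 0.13 e, is more positive than that at the transition state of the substituted carbon at carbon path, 0.09 e. Does the barrier go along with the charge on C5 here?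

In this pair the lower barrier in electronic energy above the separated molecules at ωB97M-V/def2-TZVP//B3LYP-D3(BJ)/def2-SVP in the gas phase goes with the more positive charge on C5 at the transition state.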